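`CCCC[S:2]C.C[CH2:4][Br:6]`

Notes to self on the sulfide and ethyl bromide. S2 carries two carbon groups, a butyl chain and a methyl. C4 is a methylene carbon with a methyl neighbour on one side and Br6 on the other.

As drawn: `CCCC[S:2]C.C[CH2:4][Br:6]>>CCCC[S@+:2](C)[CH2:4]C.[Br-:6]`. The step drawn here, read from left to right, is a bimolecular alkylation of a sulfide by an alkyl halide to a sulfonium salt.

Two bonds change: S2-C4 forms and C4-Br6 breaks. On the right S2 has three carbon groups and a positive formal charge, and Br6 stands alone as bromide with a negative one. Two neutral molecules go to a pair of ions.

What would a forecaster make of this from the drawings alone? The forecaster reasoned that S2 with its two alkyl groups would be a good soft nucleophile for C4. The methyl on C4 should slow the attack only slightly. Bromide should be a good leaving group. The forecaster thought that charge created from neutral molecules would make the step strongly uphill in the gas phase. The forecaster expected the surrounding medium to stabilise the separated ions enough for the products to lie below the reactants. It reasoned that bromide could attack a sulfonium centre again, and that the reaction would stay only mildly downhill. The saddle point would be a charge-separated arrangement at C4 with S2-C4 partly formed and C4-Br6 partly broken. The forecaster expected the medium to stabilise that arrangement less fully than the product ions. The forecaster judged that a neutral sulfide would meet a barrier in the usual range for quaternization steps.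

Time for the computed climb. Barriers are counted from the separated molecules; unless something else is named they are given in electronic energy, in a conductor-like polarizable continuum model of acetonitrile, at ωB97M-V/def2-TZVP//B3LYP-D3(BJ)/ma-def2-SVP (with p functions on hydrogen); the geometries were optimised in that medium too. For this saddle point the calculation finds a barrier in electronic energy above the separated molecules at ωB97M-V/def2-TZVP//B3LYP-D3(BJ)/ma-def2-SVP (with p functions on hydrogen) in a conductor-like polarizable continuum model of acetonitrile that comes to 17.7 kcal/mol. The blind forecast of 24.0 kcal/mol for the barrier in electronic energy above the separated molecules at ωB97M-V/def2-TZVP//B3LYP-D3(BJ)/ma-def2-SVP (with p functions on hydrogen) in a conductor-like polarizable continuum model of acetonitrile was 6.3 kcal/mol too high.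

So far the zero has been the pair of separated molecules. The two partners also form a complex at the reactant end of the path, which gives a second place to start the count. The second count brings a barrier in electronic energy above the complex of the two partners at ωB97M-V/def2-TZVP//B3LYP-D3(BJ)/ma-def2-SVP (with p functions on hydrogen) in a conductor-like polarizable continuum model of acetonitrile that comes to 20.2 kcal/mol. For the gap between the two zeros, the functional of the geometries is the one to look at. Counted from the complex of the two partners the barrier in electronic energy at B3LYP-D3(BJ)/ma-def2-SVP (with p functions on hydrogen) in a conductor-like polarizable continuum model of acetonitrile is 3.0 kcal/mol higher than counted from the separated molecules. One caution: in a basis of this size each partner borrows the other's basis functions once the two are close, which lowers the complex and the transition state by a few kcal/mol against the separated molecules (basis-set superposition).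

Now the other axis: same structures, only the functional swapped. How high does the saddle point stand with each one? With the saddle point and the minima on both sides kept as optimised at B3LYP-D3(BJ)/ma-def2-SVP (with p functions on hydrogen), the barrier in electronic energy above the separated molecules in a conductor-like polarizable continuum model of acetonitrile comes to 11.6 kcal/mol at B3LYP-D3(BJ)/ma-def2-SVP (with p functions on hydrogen), 17.7 kcal/mol at M06-2X/def2-TZVP, 14.6 kcal/mol at PBE0-D3(BJ)/def2-TZVP, 18.2 kcal/mol at ωB97X-D/def2-TZVP and 17.7 kcal/mol at ωB97M-V/def2-TZVP.

Last variable: the continuum itself, three of them in turn. Going from the gas phase to a conductor-like polarizable continuum model of dichloromethane at B3LYP-D3(BJ)/ma-def2-SVP (with p functions on hydrogen), both on the geometries optimised in a conductor-like polarizable continuum model of acetonitrile, in electronic energy, lowers the barrier, counted from the separated molecules, by 8.4 kcal/mol. Next, going from the gas phase to a conductor-like polarizable continuum model of acetonitrile at B3LYP-D3(BJ)/ma-def2-SVP (with p functions on hydrogen), both on the geometries optimised in a conductor-like polarizable continuum model of acetonitrile, in electronic energy, lowers the barrier, counted from the separated molecules, by 9.5 kcal/mol. Then, going from the gas phase to a conductor-like polarizable continuum model of water at B3LYP-D3(BJ)/ma-def2-SVP (with p functions on hydrogen), both on the geometries optimised in a conductor-like polarizable continuum model of acetonitrile, in electronic energy, lowers the barrier, counted from the separated molecules, by 9.7 kcal/mol.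

Where does the step lead? The path closes with a reaction energy of -12.3 kcal/mol in electronic energy between the minima at the two ends of the path at ωB97M-V/def2-TZVP//B3LYP-D3(BJ)/ma-def2-SVP (with p functions on hydrogen) in a conductor-like polarizable continuum model of acetonitrile. The geometry's functional has a reaction energy of -12.2 kcal/mol in electronic energy between the minima at the two ends of the path at B3LYP-D3(BJ)/ma-def2-SVP (with p functions on hydrogen) in a conductor-like polarizable continuum model of acetonitrile. The step delivers a reaction energy of -8.5 kcal/mol in electronic energy between the separate, relaxed molecules of the two sides at ωB97M-V/def2-TZVP//B3LYP-D3(BJ)/ma-def2-SVP (with p functions on hydrogen) in a conductor-like polarizable continuum model of acetonitrile. The blind forecast of -4.0 kcal/mol for the reaction energy in electronic energy between the separate, relaxed molecules of the two sides at ωB97M-V/def2-TZVP//B3LYP-D3(BJ)/ma-def2-SVP (with p functions on hydrogen) in a conductor-like polarizable continuum model of acetonitrile was 4.5 kcal/mol too high.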